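The reactant, as drawn, is an open chain: a carboxylic acid group on a methyl-bearing carbon, one methylene, then a formally anionic carbon bonded to a formally cationic oxygen that is doubly bonded to a methylated nitrogen. The product holds a methyl-substituted three-membered carbon ring joined through oxygen to a nitrogen that carries the acid group. The whole step is `C/[N:8]=[O+:4]/[CH-:5]C[C@H:2](C)[C:6](=O)O>>C[N:8]([O:4][CH:5]1C[CH:2]1C)[C:6](=O)O`. C5-C2 forms, N8-C6 forms, C2-C6 breaks.

The IAO charges on the labelled atoms, at B3LYP-D3(BJ)/def2-SVP, in e, each at the reactant end of the path, at the transition state and at the product end: C5 0.06, 0.20, 0.07; C2 -0.13, -0.13, -0.13; C6 0.52, 0.49, 0.57; N8 -0.29, -0.15, -0.04; O4 -0.05, -0.19, -0.29.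

C5 is the carbon drawn with the negative formal charge, placed between the chain methylene and O4, and in the product it is the ring carbon that bears oxygen. For this atom, C5 is more positive at the transition state than at either end of the path: by 0.14 e than at the reactant end, by 0.13 e than at the product end. O4 is the oxygen drawn with the positive formal charge, held between C5 and N8 on both sides of the equation; among the labelled atoms O4 has become more negative by 0.14 e on the way to the transition state, more than any other. N8 carries the methyl group and is drawn doubly bonded to O4 in the reactant, singly bonded in the product; among the labelled atoms C5 and N8 have become more positive on the way to the transition state, by 0.14 e and 0.14 e, more than any other.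

Again reactant end, transition state, product end of the path: the Wiberg orders (IAO basis, at B3LYP-D3(BJ)/def2-SVP) of the bonds that change: C5-C2 0.00, 0.24, 0.95; N8-C6 0.00, 0.65, 1.13; C2-C6 0.95, 0.68, 0.00; C5-O4 1.39, 1.30, 0.95.

N8-C6 is the link of the methylated nitrogen to the carboxyl carbon, and C5-C2 is the bond that closes the ring at the methyl-bearing carbon. In the computed bond orders, among the bonds that form or break the one furthest along at the transition state is N8-C6, which forms, at 57% of its change in bond order; the one least far along is C5-C2, which forms, at 24%.

Reactant end of the path, transition state, product end: in that order, the sum of the Wiberg orders of the changing bonds that end at one atom: C5 (C5-C2 and C5-O4): 1.39, 1.54, 1.90, the transition state's neither the lowest nor the highest of the three by as much as 0.10.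

Of every 100 labelled carbon and hydrogen atoms, in the steps computed for this set as this one was, that have two or more changing bonds and are more positive at the transition state than at either end of the path, the sum of these bonds' orders is lowest at the transition state, by 0.10 or more against both ends, in 84, neither lowest nor highest by that much in 15, and highest in 1; C5 is one of the 15 in which it is neither.

For the transfer of the acid group from C2 to N8 with closure of the ring, the calculation gives a 41.1 kcal/mol barrier in electronic energy above the minimum at the reactant end of the path at ωB97M-V/def2-TZVP//B3LYP-D3(BJ)/def2-SVP in the gas phase.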